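What lay open to the forecaster? The structures and the bonds that change, and not one number of the calculation. The step as drawn is `C=C/[CH:9]=[N+:7](/C)[CH2-:4].OC[C:8]#[CH:1]>>C=C[C@H:9]1[N:7](C)[CH2:4][C:8](CO)=[CH:1]1`. The step drawn here, read from left to right, is a 1,3-dipolar cycloaddition of an azomethine ylide to an alkyne. Partner A is `C=C/[CH:9]=[N+:7](\[CH2-:4])C`, which bears C4, N7 and C9, and partner B is `[CH:1]#[C:8]CO`, which bears C1 and C8. Two bonds form, C9-C1 and C4-C8, and the ring that closes holds C9, N7, C4, C8 and C1. C9 bears the vinyl group, N7 the methyl group and C8 the hydroxymethyl group.

The forecaster reasoned that the hydroxymethyl group gave the triple bond of partner B no strong polarization to lower the barrier. It reasoned that the vinyl group should stabilize partner A by conjugation and make that delocalization costly to break up. The forecaster concluded that these two points should set the height of the barrier. The forecaster expected the two forming bonds to differ. It judged C4 an open methylene end with a large share of the nucleophilic density, and it expected C4-C8 to be the shorter bond. The forecaster thought that approach at C9 would be hampered by the vinyl group, and it reasoned that the density of C9 would spread into that group. C9-C1 should therefore stay the longer of the two. The forecaster reasoned that a strongly exergonic step should resemble its reactants at the saddle point. It pictured long forming bonds and a slightly bent triple bond, and it concluded that the transition state would be early.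

How high is the barrier? What follows is free energy (harmonic, 1 atm) at ωB97M-V/def2-TZVP on geometries from B3LYP-D3(BJ)/def2-SVP in the gas phase wherever nothing else is named, with each barrier counted from the complex of the two partners. Does the answer hang on the method? The barrier in free energy (harmonic, 1 atm) above the complex of the two partners in the gas phase, always with the saddle point and the minima on both sides as optimised at B3LYP-D3(BJ)/def2-SVP, comes to 7.0 kcal/mol at B3LYP-D3(BJ)/def2-SVP, 6.1 kcal/mol at B3LYP-D3(BJ)/6-31G(d), 7.8 kcal/mol at M06-2X/6-311+G(d,p), 5.5 kcal/mol at PBE0-D3(BJ)/def2-SVP and 7.6 kcal/mol at ωB97M-V/def2-TZVP. The blind forecast of 20.0 kcal/mol for the barrier in free energy (harmonic, 1 atm) above the complex of the two partners at ωB97M-V/def2-TZVP//B3LYP-D3(BJ)/def2-SVP in the gas phase came out 12.4 kcal/mol too high. The step as a whole comes with a reaction energy in free energy (harmonic, 1 atm) between the minima at the two ends of the path at ωB97M-V/def2-TZVP//B3LYP-D3(BJ)/def2-SVP in the gas phase that comes to -70.9 kcal/mol.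

Is the saddle point a proper one? The optimised structure has a single imaginary frequency of 304i cm-1. How far apart are the reacting carbons there? The saddle point shows C9-C1 measuring 2.51 Å at the transition state. The forecast of 2.40 Å for C9-C1 came out 0.11 Å too short, which counts as a hit. For the other new bond the calculation has C4-C8 measuring 2.38 Å. The forecast of 2.22 Å for C4-C8 came out 0.16 Å too short. The finished ring has C9-C1 measuring 1.51 Å at the product end of the path and C4-C8 measuring 1.51 Å.

Distances leave open what the electrons have done. Charges are IAO charges and bond orders are Wiberg bond orders in the IAO basis, at B3LYP-D3(BJ)/def2-SVP. Does charge pass between the partners? Partner A has given up 0.13 e of charge at the transition state, and partner B has taken up 0.13 e of charge at the transition state. What does reaching the saddle point cost each of them? The electronic distortion energy of partner A at B3LYP-D3(BJ)/def2-SVP in the gas phase, 6.2 kcal/mol, and that of partner B, 6.4 kcal/mol, are about the same. Against that cost stands an electronic interaction energy of -14.6 kcal/mol between the two distorted partners at the transition state at B3LYP-D3(BJ)/def2-SVP in the gas phase.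

How far has each new bond come? The saddle point has C9-C1 with a bond order of 0.20 at the transition state and C4-C8 with a bond order of 0.24. On average the two forming bonds stand at 20% of their change in bond order. C4-C8 and C9-C1 are about equally far along at the transition state, with a synchronicity of 0.91 at the transition state. The bonds already present in the partners stand at C9-N7 with a bond order of 1.29 at the transition state, N7-C4 with a bond order of 1.33 and C1-C8 with a bond order of 2.60. Does the path pause anywhere? Along the path the bonds change in one stage. Where on that path does the saddle point lie? The blind forecast that the transition state would be early holds: the transition state is early.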